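On the left of `c1ccc([C:9]#[N+:7][S-:3])cc1.C[C:2](C=O)=[CH2:4]>>C[C@@:2]1(C=O)[S:3][N:7]=[C:9](c2ccccc2)[CH2:4]1`, a phenyl group sits on C9, and C9 is bonded to N7, which carries the formal positive charge; S3, bonded to N7, carries the formal negative charge. In the other molecule, C2 bears a methyl group and a formyl group, while C4 is a methylene end. The step drawn here, read from left to right, is a 1,3-dipolar cycloaddition of a nitrile sulfide to an alkene. Two bonds form, C9-C4 and S3-C2, and the product holds a five-membered ring of C2, S3, N7, C9 and C4. C4-C2 drops to a single bond, and the triple bond C9-N7 of the left side is drawn as a double bond in the product. C2 then carries the methyl group, the formyl group, S3 and C4.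

The saddle point of this step and the minima on both sides were optimised at B3LYP-D3(BJ)/def2-SVP, and every other level here is a single point on those structures. The saddle point has the s-cis shape: the oxygen of the carbonyl group on C2 stands on the same side of its bond to C2 as the double bond C4-C2. How high is the barrier to this step, and how far does the number differ from one level to the next? What reaction energy belongs to each level?

Unless something else is named, barriers are counted from the separated molecules and given in electronic energy, in the gas phase, at B3LYP-D3(BJ)/def2-SVP. Two other levels stand beside the geometry's own. Taking the basis sets in turn, going from B3LYP-D3(BJ)/def2-SVP to B3LYP-D3(BJ)/6-31G(d)//B3LYP-D3(BJ)/def2-SVP, in electronic energy in the gas phase, raises the barrier, counted from the separated molecules, by 1.1 kcal/mol. Next in line, going from B3LYP-D3(BJ)/def2-SVP to B3LYP-D3(BJ)/def2-TZVP//B3LYP-D3(BJ)/def2-SVP, in electronic energy in the gas phase, raises the barrier, counted from the separated molecules, by 3.1 kcal/mol. For the barriers themselves, one set of structures, the saddle point and the minima on both sides as optimised at B3LYP-D3(BJ)/def2-SVP, gives a barrier in electronic energy above the separated molecules in the gas phase of 2.9 kcal/mol at B3LYP-D3(BJ)/def2-SVP, 4.0 kcal/mol at B3LYP-D3(BJ)/6-31G(d) and 6.0 kcal/mol at B3LYP-D3(BJ)/def2-TZVP.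

Now the reaction energies, with the geometry's own level at the head. The optimised structures yield a -41.0 kcal/mol reaction energy at B3LYP-D3(BJ)/def2-SVP in the gas phase, in electronic energy, between the separate, relaxed molecules of the two sides. Next comes a -40.5 kcal/mol reaction energy at B3LYP-D3(BJ)/6-31G(d)//B3LYP-D3(BJ)/def2-SVP in the gas phase, in electronic energy, between the separate, relaxed molecules of the two sides. The remaining single point yields a -37.1 kcal/mol reaction energy at B3LYP-D3(BJ)/def2-TZVP//B3LYP-D3(BJ)/def2-SVP in the gas phase, in electronic energy, between the separate, relaxed molecules of the two sides. Outside that comparison, for steps of this kind the more reliable ωB97M-V/def2-TZVP puts the reaction energy about 11 kcal/mol lower than B3LYP-D3(BJ)/def2-TZVP does, which would make it about -48 kcal/mol for this step. ωB97M-V/def2-TZVP also gives this step a barrier of 8.4 kcal/mol.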